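Start with the groups on the reacting atoms, and read them straight off the reaction as drawn: `[CH:3]#[N+:7][CH2-:2].C[C:4](C(F)(F)F)=[O:6]>>C[C@:4]1(C(F)(F)F)[CH:3]=[N:7][CH2:2][O:6]1`. In `C[C:4](=[O:6])C(F)(F)F`, C4 carries a methyl group and a trifluoromethyl group, and it is double-bonded to O6, which bears no other group. Now turn to the other molecule, `[CH:3]#[N+:7][CH2-:2]`, a chain of three heavy atoms. At one end you see C3 with one hydrogen on it, triply bonded to N7. N7 stands in the middle and bears the positive charge. At the other end you see C2, a methylene end with the negative charge. As drawn, from left to right, this step is a 1,3-dipolar cycloaddition of a nitrile ylide to a carbonyl group.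

Compare the two sides and you can find the changes yourself. Two bonds form, C3-C4 and C2-O6: each end of the chain takes one atom of the carbonyl group. C4-O6 drops to a single bond, and C3-N7 drops from a triple to a double bond. The drawn product `C[C@:4]1(C(F)(F)F)[CH:3]=[N:7][CH2:2][O:6]1` holds a ring of five atoms. There, C4 has four different neighbours: the methyl group, the trifluoromethyl group, C3 and O6. You will also notice that the product as drawn carries no formal charge.

Let us now walk along the path from the reactant end, and you need two conventions for that. For the energies, energies are given in electronic energy at B3LYP-D3(BJ)/def2-SVP in the gas phase, unless something else is named, and a barrier is counted from the complex of the two partners. For the bonds, the bond orders are of Wiberg's kind, in the IAO basis. Keep your eye on C3 and C4, and on C2 and O6. 1% into the stretch of the path in which the bonds change, the electronic energy at B3LYP-D3(BJ)/def2-SVP in the gas phase stands at 0.6 kcal/mol above the complex of the two partners; C3-C4 is 2.50 Å long (bond order 0.13), C2-O6 is 2.75 Å long (0.05).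

How high is the barrier on the way to C3-C4 and C2-O6? The calculation gives a 2.3 kcal/mol barrier in electronic energy above the complex of the two partners at B3LYP-D3(BJ)/def2-SVP in the gas phase, and right beside it stands a 2.4 kcal/mol barrier in electronic energy above the complex of the two partners at ωB97M-V/def2-TZVP//B3LYP-D3(BJ)/def2-SVP in the gas phase.

Where does the transition state lie on the way to C3-C4 and C2-O6? The transition state comes at 32% of the stretch of the path in which the bonds change. The two forming bonds have made 23% of their change in bond order at the transition state, on average: by that measure (under 40% early, over 60% late) it is early; where it lies on the way, in per cent of the stretch, is another measure.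

Do C3-C4 and C2-O6 change together, or one after the other? Along the path C3-C4 changes before C2-O6. In numbers, C3-C4 is half changed at 44% of the stretch of the path in which the bonds change, and C2-O6 is half changed at 63% of that stretch. Which of the two has come further at the transition state? At the transition state, C2-O6 is less advanced than C3-C4. The path has a single stage.

Look again at C3-C4 and C2-O6. 97% into the stretch of the path in which the bonds change, the electronic energy at B3LYP-D3(BJ)/def2-SVP in the gas phase stands at 41.1 kcal/mol below the complex of the two partners; C3-C4 is 1.54 Å long (bond order 0.94), C2-O6 is 1.63 Å long (0.83). At 97% of that stretch the path is not yet at its end: the energy there lies 10.2 kcal/mol above the minimum at the product end of the path. The calculation gives a -51.3 kcal/mol reaction energy in electronic energy between the minima at the two ends of the path at B3LYP-D3(BJ)/def2-SVP in the gas phase. For steps of this kind the more reliable ωB97M-V/def2-TZVP puts the reaction energy about 7 kcal/mol lower than B3LYP-D3(BJ)/def2-SVP does, which would make it about -58 kcal/mol for this step.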